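What does the barrier of `COc1cccc([C@:5]2(C)[CH:9]=[CH:1][CH2:3]2)c1>>COc1cccc(/[C:5](C)=[CH:9]\[CH:1]=[CH2:3])c1` come to in two kinds of calculation, and what should I allow for on a next step like it?

The bond to break is C5-C3. What has to be made are double bonds between atoms already joined: C5-C9 rises to a double bond and C1-C3 rises to a double bond, while C9-C1 drops to a single bond. As drawn, from left to right, this step is an electrocyclic ring opening of a cyclobutene.

Now take the reactant slowly. It has a four-membered ring with one double bond in it. Going round the ring, C5 is joined to C9, C9 to C1 by the double bond, C1 to C3, and C3 back to C5. C5 is the quaternary carbon of the ring: besides C9 and C3 it bears a methyl group and an aryl ring, and it is drawn as a stereocentre. That aryl ring is a benzene ring with a methoxy group meta to the carbon joined to C5. C9 and C1 each bear one hydrogen, and C3 is a methylene carbon with two hydrogens. The methyl group and the aryl ring are drawn unchanged on both sides of the arrow.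

The product is an open-chain diene. C5 now bears its methyl group and aryl ring on a double bond, and C3 is a methylene end. In place of the stereocentre there is a drawn double-bond geometry: across C5-C9 the aryl ring stands cis to the vinyl unit of C1 and C3, and the methyl group trans to it.

On geometries from B3LYP-D3(BJ)/def2-SVP throughout: electronic energies in the gas phase, with barriers from the reactant at its lowest located minimum. At B3LYP/def2-SVP this step's barrier is 34.1 kcal/mol, at B3LYP-D3(BJ)/def2-SVP 33.1 kcal/mol: a move by -1.0 kcal/mol. In its class, 208 steps computed alike, the same change comes to -0.7 kcal/mol in the median and to between -1.0 kcal/mol and +0.1 kcal/mol in eight of ten: this step lies at the lower edge of that span. A next step of this class computed alike: its barrier at B3LYP/def2-SVP plus the class's median, give or take 0.8 kcal/mol, is what to expect at B3LYP-D3(BJ)/def2-SVP: it held in eight of ten or more of these steps. On this step itself 34.1 kcal/mol with the median added gives 33.4 kcal/mol, 0.3 kcal/mol from the 33.1 kcal/mol at B3LYP-D3(BJ)/def2-SVP: within that allowance; without the median added the miss is 1.0 kcal/mol; this step is itself among the 208 steps counted.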